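The question: how high is the barrier of the step `CC[C@]1(C)C[C@H:7]2[CH:8]=[CH:5][C@@H:1]1[N:4]=[N:3]2>>CC[C@]1(C)C[CH:7]=[CH:8][CH:5]=[CH:1]1.[N:3]#[N:4]`, how long are the two breaking bonds at its transition state, and where on the path does that transition state lie?

The forecaster could see the structures, the bonds that change, the level and the medium. The energies, lengths and bond orders of the calculation stayed hidden from it. As drawn, from left to right, this step is a retro-Diels-Alder loss of dinitrogen from the bicyclic adduct of an azine and an alkene.

The drawing shows this much. The reactant holds a six-membered carbon ring with one double bond, and a bridge of two doubly bonded nitrogens spans that ring. N3 sits on C7 and N4 sits on C1. C8 and C5 hold the double bond of the ring, between those two bridgeheads. C1 is joined to the carbon with the ethyl and methyl groups, and a methylene links that carbon to C7. On the product side, C7-N3 and N4-C1 break, so the two nitrogens leave as dinitrogen. C5-C8 drops to a single bond, while C7-C8 and C1-C5 each rise to a double bond.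

The forecaster reasoned that six electrons would shift in a cyclic array. It concluded that both carbon-nitrogen bonds would break in a single allowed step. The forecaster judged the driving force to be very large, since the nitrogen would leave as a free triple-bonded molecule and the ring would gain conjugation. It expected that driving force to hold the barrier down. The exothermicity should also pull the saddle point toward the reactant, so the transition state would be early. It expected both breaking bonds to be stretched at the saddle point, with N4-C1 a little longer than C7-N3. The forecaster thought that flattening of the ring near the ethyl and methyl groups would help N4-C1 break marginally ahead of C7-N3.

Now the calculation. For the energies, unless something else is named, an energy here is an electronic energy at ωB97M-V/def2-TZVP on geometries from B3LYP-D3(BJ)/def2-SVP in the gas phase, and a barrier is counted from the minimum at the reactant end of the path. Start with the whole step, which carries a -39.7 kcal/mol reaction energy in electronic energy between the minima at the two ends of the path at ωB97M-V/def2-TZVP//B3LYP-D3(BJ)/def2-SVP in the gas phase. The saddle point between those two ends comes out with a 10.2 kcal/mol barrier in electronic energy above the minimum at the reactant end of the path at ωB97M-V/def2-TZVP//B3LYP-D3(BJ)/def2-SVP in the gas phase. The blind forecast of 22.0 kcal/mol for the barrier in electronic energy above the minimum at the reactant end of the path at ωB97M-V/def2-TZVP//B3LYP-D3(BJ)/def2-SVP in the gas phase lies 11.8 kcal/mol over the calculated value. As to the course of the reaction, the path has a single stage.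

Next the geometry. On the side of C7, the optimised structures have C7-N3 measuring 1.52 Å at the reactant end of the path and C7-N3 measuring 1.83 Å at the transition state. The forecast of 2.02 Å for C7-N3 is 0.19 Å longer than the calculated value. On the side of C1, the path runs from N4-C1 measuring 1.52 Å at the reactant end of the path to N4-C1 measuring 1.82 Å at the transition state. The forecast of 2.08 Å for N4-C1 is 0.26 Å longer than the calculated value. Placed next to each other, C7-N3 at the transition state, 1.83 Å, and N4-C1, 1.82 Å, are about the same.

The electronic structure comes next, and here the charges are IAO charges and the bond orders are of Wiberg's kind, in the IAO basis, at B3LYP-D3(BJ)/def2-SVP. At the saddle point the two breaking bonds carry a bond order of 0.58 for C7-N3 at the transition state and a bond order of 0.60 for N4-C1. Inside the carbon ring stand a bond order of 1.25 for C7-C8, a bond order of 1.25 for C1-C5 and a bond order of 1.59 for C5-C8. Between the two nitrogens the calculation has a bond order of 2.32 for N3-N4.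

The atoms of the two breaking bonds come next. Nitrogen N3 starts with a charge of -0.11 e on N3 at the reactant end of the path and reaches a charge of -0.08 e on N3 at the transition state. Across the bridge, N4 starts with a charge of -0.11 e on N4 at the reactant end of the path and reaches a charge of -0.08 e on N4 at the transition state. Its partner C1 starts with a charge of -0.06 e on C1 at the reactant end of the path and reaches a charge of -0.07 e on C1 at the transition state. At the other bridgehead, C7 starts with a charge of -0.05 e on C7 at the reactant end of the path and reaches a charge of -0.07 e on C7 at the transition state.

That leaves the position of the saddle point on the path. C7-N3 has made 37% of its change in bond order, and N4-C1 has made 36% of its change in bond order. Along the path C7-N3 and N4-C1 change together. At the transition state, C7-N3 and N4-C1 are about equally far along. On average the two breaking bonds stand at 37% of their change in bond order at the transition state. On the look of the transition state, the blind forecast that the transition state would be early holds: this is an early transition state.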